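Two bonds to sort out in `C[C:4](C)([C:7]#[CH:9])[O:3][S@@:8](=O)C(F)(F)F>>C[C:4](C)=[C:7]=[CH:9][S@:8](=O)(C(F)(F)F)=[O:3]`: C9-S8 is the one to make, C4-O3 the one to break. As drawn, from left to right, this step is a [2,3] rearrangement of a propargyl sulfinate to an allenyl sulfone.

Reactant, `[CH:9]#[C:7][C:4](C)(C)[O:3][S@@:8](=O)C(F)(F)F`: C4 carries two methyl groups, O3 and the alkyne carbon C7. C7 is triple-bonded to C9, the terminal carbon, which has one hydrogen. O3 links C4 to S8, and S8 has, besides O3, one doubly bonded oxygen and a trifluoromethyl group; its configuration is drawn as defined. Product, `C[C:4](C)=[C:7]=[CH:9][S:8](=O)(=[O:3])C(F)(F)F`: C4, C7 and C9 make up an allene chain, with C4 and its two methyl groups at one end and C9, bearing one hydrogen and S8, at the other. S8 is now a sulfone sulfur: two doubly bonded oxygens, O3 being one of them, plus the trifluoromethyl group and C9. Note for later: the new sulfur-carbon link sits on C9, the alkyne end remote from C4, and C7 has a bond to neither O3 nor S8 on either side. C7-C4 rises to a double bond, O3-S8 rises to a double bond, and C9-C7 drops to a double bond. At the transition state, C4, O3, S8, C9 and C7 form a ring of five atoms.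

Electronic energies in the gas phase are used throughout; only the level of the energy changes: the geometries are those of B3LYP-D3(BJ)/def2-SVP; by reaction energy is meant the difference between the reactant and the product, each at its lowest located minimum. This step's reaction energy is -1.8 kcal/mol at B3LYP-D3(BJ)/def2-SVP and -15.5 kcal/mol at B3LYP-D3(BJ)/def2-TZVP: a shift of -13.7 kcal/mol. For this class (78 counted steps), the median shift is -14.3 kcal/mol, with eight of ten between -15.3 kcal/mol and -13.1 kcal/mol; this step is among those counted and lies inside that span. On a further step of the class, take 14.3 kcal/mol off the value at B3LYP-D3(BJ)/def2-SVP, and the result estimates its reaction energy at B3LYP-D3(BJ)/def2-TZVP, give or take 1.2 kcal/mol, as far as that span reaches from the median; what the margin covers is the shift's spread among the counted steps, not the error of either level. On this step: -1.8 kcal/mol less 14.3 kcal/mol gives -16.1 kcal/mol, against -15.5 kcal/mol at B3LYP-D3(BJ)/def2-TZVP; the difference, 0.6 kcal/mol, is inside the margin.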